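Which groups sit on or next to the reacting atoms of `COC[CH2:5][CH2:3][O:4][C:6](C)=[O:8]>>COC[CH:5]=[CH2:3].C[C:6](=[O:4])[OH:8]`? As drawn, from left to right, this step is an ester pyrolysis (syn elimination of an acid from a carboxylic or carbonic ester).

The reactant `COC[CH2:5][CH2:3][O:4][C:6](C)=[O:8]` is an acetate ester on an unbranched chain of three carbons that ends in a methoxy group. C3 is a methylene carbon and carries the ester oxygen O4, which is joined to the acetyl carbon C6. C6 also bears a methyl group and the carbonyl oxygen O8. C5, the neighbour of C3 in the chain, is a methylene carbon too: it bears H5, a second hydrogen and a methoxymethyl group.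

Which bonds change, and between which atoms? The hydrogen H5 moves from carbon to oxygen: the H5-C5 bond breaks and the H5-O8 bond forms. The C3-O4 bond breaks, and the chain parts from the acetyl group. C5-C3 rises to a double bond. Within the acetyl group, O4-C6 rises to a double bond and C6-O8 drops to a single bond.

What do the reacting atoms form at the saddle point? They form a ring of six atoms: H5, C5, C3, O4, C6 and O8. The methyl group on C6 and the methoxymethyl group on C5 stand outside this ring.

What is new in the products? The alkene `[CH2:3]=[CH:5]COC` keeps the methoxymethyl group on C5, which now bears one hydrogen, and ends in the methylene carbon C3. The acid `C[C:6](=[O:4])[OH:8]` holds the former H5 on O8, and O4 is now its carbonyl oxygen.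

Geometries from B3LYP-D3(BJ)/def2-SVP; on them electronic energies in the gas phase, barriers from the reactant at its lowest located minimum. This step's barrier reads 56.4 kcal/mol at M06-2X/def2-TZVP and 53.8 kcal/mol at ωB97M-V/def2-TZVP, a move by -2.6 kcal/mol. Its class, 202 steps computed alike, has a median of -2.5 kcal/mol for that change, with eight of ten from -2.8 kcal/mol to -1.6 kcal/mol: this step lies inside that span. What to allow for on a next step of this class computed alike: 0.9 kcal/mol around the barrier at M06-2X/def2-TZVP with the class's median added, as in eight of ten or more of these steps. On this step itself 56.4 kcal/mol with the median added gives 53.9 kcal/mol, 0.1 kcal/mol from the 53.8 kcal/mol at ωB97M-V/def2-TZVP: within that allowance; with nothing added the two barriers lie 2.6 kcal/mol apart; this step is itself among the 202 steps counted.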